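`[CH2:3]1[CH2:2][C@@H:1]([CH2:5][CH2:4][C@@H:7]1[C:6](F)(F)F)[C:8](=O)N1CC(C1)c1nc(-c2cccc(Cl)c2)no1`

The saturated carbon ring C1-C5-C4-C7-C3-C2 is the part that moves in this amide: `[CH2:3]1[CH2:2][C@@H:1]([CH2:5][CH2:4][C@@H:7]1[C:6](F)(F)F)[C:8](=O)N1CC(C1)c1nc(-c2cccc(Cl)c2)no1`. What happens here is a cyclohexane ring leaving its chair. C1 holds the carbonyl carbon C8, whose nitrogen belongs to an azetidine ring carrying an oxadiazole and, beyond it, a chlorophenyl group, and C7 holds the trifluoromethyl carbon C6. A neural network potential named OrbMol v2 supplied both energies and geometries.

The forecaster saw both ring substituents on the same face, at opposite ends of the ring, and reasoned that one had to sit axial in any chair, with the trifluoromethyl group taking the equatorial place and leaving the amide carbonyl axial. The forecaster started from the cost of the bare cyclohexane ring, both for its barrier and for its twist-boat, and let the substituents adjust those values. The axial carbonyl carbon already met the axial hydrogens on C3 and C4, and the forecaster judged the starting minimum somewhat raised by those contacts. Leaving the chair seemed to relieve part of that contact, as the twist-boat could turn C8 sideways and keep C6 away from the flagpole region, which placed the end below its value in the parent ring. The barrier seemed likely to fall by less, as flattening the ring forced eclipsing, though an amide swinging outward early could ease it. The oxadiazole and chlorophenyl parts were taken as spectators, and the amide plane and azetidine ring were expected to rotate only a little.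

Now the calculation, read from the starting form onward. The two minima are a chair and a twist-boat. In the chair, C8 on C1 is axial and C6 on C7 is equatorial. The potential mimics ωB97M-V/def2-TZVPD. The total pucker of the ring moves from 0.56 Å through 0.59 Å at the transition state to 0.78 Å. Counting starts at the starting minimum, in gas-phase electronic energy. The path passes through a saddle point 9.8 kcal/mol above the start. The barrier is that of one initial conformer. The end lies 4.4 kcal/mol above the start. The ring then faces a return barrier of 5.4 kcal/mol. The forecast can now be scored against those energies. The forecast of 9.8 kcal/mol for the barrier met the computed value. The guess of 4.8 kcal/mol for end minus start turned out 0.4 kcal/mol too high. Keep this in mind when you read the drawing: a chair with an axial group need not be the lower of the ring's two chairs. Other ways out of this chair, and the other chair, were not computed.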